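The cyclopropyl member: `C1CC[C:9](/[CH:4]=[N:3]/C2CC2)=[C:2]([CH3:7])C1>>C1CC/[C:9](=[CH:4]/[NH:3]C2CC2)[C:2](=[CH2:7])C1`

The 3-furyl member: `c1cc(/[N:3]=[CH:4]/[C:9]2=[C:2]([CH3:7])CCCC2)co1>>c1cc([NH:3]/[CH:4]=[C:9]2/CCCC[C:2]2=[CH2:7])co1`

Taken from left to right as drawn, each of the two reactions is a [1,5] sigmatropic shift of hydrogen from a methyl group, cis to the imine carbon and facing the lone pair of nitrogen, to the nitrogen of a 1-azadiene, giving a dienamine.

Both reactions are built on the same six-membered carbocycle. On the left-hand side of each stands the imine: ring atom C2 bears the methyl carbon C7, which holds H7; ring atom C9 bears the imine carbon C4; C4 is doubly bonded to N3; and C2 and C9 are joined by the ring double bond. On the right-hand side stands the dienamine, with the former H7 on N3 and a methylene end at C7. The changes between the two sides are the same for both members. The H7-N3 bond forms and the H7-C7 bond breaks. C7-C2 rises to a double bond, as does C9-C4. C2-C9 drops to a single bond, and so does C4-N3. The one group changed is the substituent on N3: a cyclopropyl group in the cyclopropyl member, a 3-furyl group in the 3-furyl member. On each side this group is bonded directly to N3, an atom whose bonds change. The cyclopropyl group is a three-membered carbon ring; the 3-furyl group is a five-membered ring holding one oxygen atom, joined through a carbon that is not bonded to that oxygen.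

Lower means more negative or less positive, and a lower member is named only where the two differ by more than 1.0 kcal/mol; neither the kind of energy nor the level changes: each number is an electronic reaction energy at B3LYP-D3(BJ)/def2-SVP; the four numbers rest on the structures optimised in the gas phase; one definition serves both members: right-hand side less left-hand side, taken between the reactant and the product, each at its lowest located minimum. The cyclopropyl member's reaction energy in the gas phase amounts to 7.5 kcal/mol, the 3-furyl member's to 4.2 kcal/mol; the two differ by 3.3 kcal/mol, with the 3-furyl member the lower. In a conductor-like polarizable continuum model of toluene, 7.8 kcal/mol is computed as the reaction energy of the cyclopropyl member, 3.7 kcal/mol as that of the 3-furyl member; the difference comes to 4.1 kcal/mol, and the lower value belongs to the 3-furyl member. Subtracting the cyclopropyl member's reaction energy from the 3-furyl member's gives the energy of a formal exchange: the 3-furyl member's reaction forwards, the cyclopropyl member's backwards. The step from the gas phase to the conductor-like model of toluene changes the reaction energy of the cyclopropyl member by +0.3 kcal/mol and that of the 3-furyl member by -0.5 kcal/mol; the difference between the two changes by 0.8 kcal/mol, from -3.3 kcal/mol to -4.1 kcal/mol. From 120 reactions of this class 146 pairs were formed and counted: one reaction energy shifts by 0.4 kcal/mol and a pair's difference by 0.5 kcal/mol (median sizes); in eight pairs out of ten the difference changes by 0.9 kcal/mol at most; a lower member can be named in the gas phase in 95 pairs: in the conductor-like model of toluene the same member is lower in 87, the other in none, and the call is too close in 8; this pair is one of the pairs counted for the class. In the case of one more pair from this class, take the difference as it stands in the gas phase and use that value in the conductor-like model of toluene: eight pairs out of ten stay within 0.9 kcal/mol; in 87 of the 95 ranked pairs the lower member stays the same; for a single reaction energy the median shift, 0.4 kcal/mol, is not above the 0.5 kcal/mol by which a difference changes; whether the continuum model is right in itself, these counts do not say. The rule, applied to this pair, misses by 0.8 kcal/mol, within the 0.9 kcal/mol allowed; in the gas phase as in the conductor-like model of toluene, the lower reaction energy belongs to the 3-furyl member.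

How often such an estimate holds was counted on some computed cases of the class; for further cases it may hold less often.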